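`C[C:7](C)=[CH:8]N.C[CH2:3][O:5]N`

Bonds to make and break, by the labels C3, O5, C7 and C8: `C[C:7](C)=[CH:8]N.C[CH2:3][O:5]N>>C[C:7](C)([CH:8](N)[O:5]N)[CH2:3]C`. What changes in this step is this: a carbon-carbon bond forms, a carbon-oxygen bond forms, a carbon-oxygen bond breaks and a carbon-carbon double bond becomes a single bond; the class of this step holds steps that start from two molecules, taken from a public data set and computed anew, that share one pattern of such changes with it. In the steps of one class the same bonds change and the same ones share an atom; the members have at most 10 non-hydrogen atoms. In `C[C:7](C)=[CH:8]N` a double bond joins C7 and C8. C7 carries two methyl groups, and C8 carries one hydrogen and an amino group, its nitrogen bonded directly to the alkene carbon. In `C[CH2:3][O:5]N` an ethyl group is bonded to oxygen: its methylene carbon C3 holds a methyl group and two hydrogens, and O5 links C3 to an amino nitrogen. Two bonds form: C3-C7, at the carbon with the two methyl groups, and O5-C8, at the carbon with the amino group. C3-O5 breaks, and C7-C8 drops to a single bond. At the saddle point the reacting atoms C3, O5, C7 and C8 form a ring of four atoms. New in the product: C7 is now a quaternary carbon, bearing two methyl groups, the ethyl group through C3, and C8. C8 now bears its hydrogen, its amino group and O5, and O5 keeps its amino nitrogen as its other neighbour. Counted from the separated molecules: electronic energies, gas phase, geometries from B3LYP-D3(BJ)/def2-SVP throughout. +10.4 kcal/mol: by so much this step's barrier moves from B3LYP-D3(BJ)/def2-SVP, 65.3 kcal/mol, to ωB97M-V/def2-TZVP, 75.7 kcal/mol. That move has a median of +5.3 kcal/mol in its class (179 steps computed alike) and runs from +2.7 kcal/mol to +9.2 kcal/mol in eight of ten: this step lies over the upper end of that span. An estimate for a next step of the class computed alike: its barrier at B3LYP-D3(BJ)/def2-SVP and the class's median on top, 3.9 kcal/mol either way, for the barrier at ωB97M-V/def2-TZVP; eight of ten or more of the counted steps bear that out. With nothing added this step's barriers at B3LYP-D3(BJ)/def2-SVP and at ωB97M-V/def2-TZVP lie 10.4 kcal/mol apart; with the median added the sum reads 70.6 kcal/mol and misses by 5.1 kcal/mol: outside the allowance. The 179 steps counted include this step.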